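Start with what stands in the drawing: `Fc1c(F)c(F)c(/[CH:8]=[CH:4]/[O:2][CH2:1][CH:3]=[CH2:6])c(F)c1F`. C8 carries a hydrogen and a pentafluorophenyl ring. C8 is double-bonded to C4, and C4 carries a hydrogen and O2. O2 is the ether oxygen, and its second bond goes to C1, a methylene. C1 is joined to C3, and C3 is double-bonded to the terminal methylene C6. The chain from C8 to C6 has one substituent beyond hydrogen, the aryl ring on C8.

What has to change? The reaction as drawn is `Fc1c(F)c(F)c(/[CH:8]=[CH:4]/[O:2][CH2:1][CH:3]=[CH2:6])c(F)c1F>>Fc1c(F)c(F)c([C@H:8]([CH2:6][CH:3]=[CH2:1])[CH:4]=[O:2])c(F)c1F`. C8-C6 forms and O2-C1 breaks. C4-O2 rises to a double bond, and so does C1-C3. C8-C4 drops to a single bond, and so does C3-C6.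

Are there really two paths, if the bonds are the same on both? C8 ends up with four different groups, so two products can be written, but what sets the paths apart is the shape of the transition state. As drawn, the chair path ends in `[CH2:1]=[CH:3][CH2:6][C@H:8]([CH:4]=[O:2])c1c(F)c(F)c(F)c(F)c1F` and the boat path in `[CH2:1]=[CH:3][CH2:6][C@@H:8]([CH:4]=[O:2])c1c(F)c(F)c(F)c(F)c1F`; these are mirror images, and each path gives both equally. The name of each path comes from its transition state, where the reacting atoms form a ring of six atoms. Those atoms lie roughly as in the chair form of cyclohexane on one path and as in its boat form on the other.

What should the two shapes mean for the energy? The forecaster reasoned that the chair would stagger the two three-atom halves. The forecaster expected eclipsing between the allyl and vinyl parts in the boat. It reasoned that the aryl ring would take a pseudo-equatorial position in the chair. In the boat that ring would sit in a flagpole-like position near C1-C3 or force eclipsing contacts. The forecaster judged that the fluorines would leave this ordering in place. The forecaster expected that the chair path would have the lower barrier, and it guessed a definite size for the gap.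

What follows is electronic energy at ωB97M-V/def2-TZVP on geometries from B3LYP-D3(BJ)/def2-SVP in the gas phase, with each barrier counted from the reactant at its lowest located minimum, wherever nothing else is named. On the ordering of the two saddle points, the blind forecast that the chair path would have the lower barrier holds: the barrier in electronic energy above the reactant at its lowest located minimum at ωB97M-V/def2-TZVP//B3LYP-D3(BJ)/def2-SVP in the gas phase on the chair path, 32.4 kcal/mol, is lower than that on the boat path, 37.1 kcal/mol. The blind forecast of 5.0 kcal/mol for the gap by which the chair path would lie below the other, both barriers taken in electronic energy above the reactant at its lowest located minimum at ωB97M-V/def2-TZVP//B3LYP-D3(BJ)/def2-SVP in the gas phase, came out 0.3 kcal/mol too large, which counts as a hit.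

Energies alone leave the saddle points themselves unseen. Charges are IAO charges and bond orders are Wiberg bond orders in the IAO basis, at B3LYP-D3(BJ)/def2-SVP. How far has the breaking bond come on the chair path? O2-C1 stands at 58% of its change in bond order at the chair transition state, and O2-C1 is further along than C8-C6 at the chair transition state. And on the boat path? O2-C1 stands at 63% of its change in bond order at the boat transition state, and at the boat transition state, O2-C1 is further along than C8-C6. Where does each saddle point stand between reactant and product? The transition state is central in both paths. Do the forming bond and the charges set the two saddle points apart? The two paths are about the same in the share of its change in bond order that C8-C6 has made, the charge on C8, the charge on O2, the charge on C1 and the charge on C6, all at the transition state.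

What about the far end of each path, the products? The reaction energy in electronic energy between the reactant and the product, each at its lowest located minimum at ωB97M-V/def2-TZVP//B3LYP-D3(BJ)/def2-SVP in the gas phase on the chair path, -15.1 kcal/mol, and that on the boat path, -15.1 kcal/mol, are about the same.

What remains to be stated is the gap between the paths itself. The barrier in electronic energy above the reactant at its lowest located minimum at ωB97M-V/def2-TZVP//B3LYP-D3(BJ)/def2-SVP in the gas phase of the boat path lies 4.7 kcal/mol above that of the chair path, and the chair path is favoured over the boat path, of the paths computed.

What does the method used for the geometries give on its own? The barrier in electronic energy above the reactant at its lowest located minimum at B3LYP-D3(BJ)/def2-SVP in the gas phase on the chair path, 27.6 kcal/mol, is lower than that on the boat path, 31.3 kcal/mol.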